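An isopropyl group sits at one end of a chain of three nitrogens in the reactant `CC(C)NNN`, and an amino group closes the other end; the step as drawn, with labels on the reacting atoms, is `C[CH:4]([NH:7][NH:9]N)[CH3:2]>>C[CH-:4]/[NH+:7]=[N:9]/N.[CH4:2]`. The steps classed with this one are steps that start from one molecule, taken from a public data set and computed anew; they share one pattern of bonds with it: a carbon-hydrogen bond forms, a carbon-carbon bond breaks, a hydrogen-nitrogen bond breaks and a nitrogen-nitrogen single bond becomes a double bond. Membership goes by the changing bonds and by which of them share an atom, not by what else the molecule bears; the largest member has 10 non-hydrogen atoms. C4 is the central carbon of the isopropyl group: it bears one hydrogen, an unlabelled methyl group, the methyl carbon C2 and the nitrogen N7. N7 carries one hydrogen and joins C4 to N9, the middle nitrogen of the chain. N9 bears H9 and the unlabelled terminal amino group. The atoms C4 and N9, which hold C2 and H9, are both bonded to N7. C4-C2 breaks, N9-H9 breaks and C2-H9 forms in the same step. C2 and H9 end up in the methane `C`. New in the other product, `C[CH-:4]/[NH+:7]=[N:9]/N`, is the double bond between N7 and N9, drawn with a formal positive charge on N7 and a formal negative charge on C4, which now bears one methyl group and one hydrogen; N9 now bears no hydrogen. In this class one molecule passes through the saddle point; its barriers here are measured from the minimum at the reactant end of the path, at B3LYP-D3(BJ)/def2-SVP, gas phase, on that level's own geometries and harmonic frequencies. No vibration is ever at rest; what all of them keep at absolute zero is the zero-point energy, and its change enters the barrier. This step's barrier is 68.4 kcal/mol in electronic energy and 62.4 kcal/mol with zero-point energy: a correction of -6.0 kcal/mol. -5.3 kcal/mol is the median correction over 51 of the class's steps, and -6.0 kcal/mol to -4.7 kcal/mol holds four in five of them; the step told here lies at the lower end of that range. With 5.3 kcal/mol taken off, the electronic barrier met the barrier with zero-point energy within 0.7 kcal/mol in at least four of five counted steps; the same serves for a further step of the class. Here: 68.4 kcal/mol less 5.3 kcal/mol leaves 63.1 kcal/mol, against 62.4 kcal/mol computed: 0.7 kcal/mol apart, inside the margin.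

How often such an estimate holds was counted on some computed cases of the class; for further cases it may hold less often.

With the geometries unchanged, a better level, ωB97M-V/def2-TZVP, gives this step an electronic barrier of 76.0 kcal/mol.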